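What happens in this step, and how far is its barrier corrected?

Start with the drawing, `C/[C:2](O)=[C:4](\N)[C:5](=[O:7])[NH2:3]>>C[C@:2](O)([C:4](N)=[C:5]=[O:7])[NH2:3]`, and look at what sits on the reacting atoms. The reactant is an unsaturated primary amide. C2 carries a methyl group and a hydroxyl group and is double-bonded to C4. C4 carries an amino group and is joined to C5. C5 is the carbonyl carbon of the amide, with O7 as its oxygen and N3 as its nitrogen.

What changes in this step is this: a carbon-nitrogen bond forms, a carbon-nitrogen bond breaks, a carbon-carbon single bond becomes a double bond and a carbon-carbon double bond becomes a single bond; the class of this step holds steps that start from one molecule, taken from two public data sets and computed anew, that share one pattern of such changes with it. Of a structure only the changing bonds, and which of them have an atom in common, decide on membership; 9 non-hydrogen atoms is the largest member's size.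

Now put labels on those changes. The amide nitrogen N3 changes partner within the one molecule: C5-N3 breaks, and C2-N3 forms at the alkene carbon that bears the hydroxyl group. C2-C4 drops to a single bond, and C4-C5 rises to a double bond. At the saddle point, C2, C4, C5 and N3 form a ring, and O7 lies outside it. The product is a ketene. Its C2 now bears N3 as an amino group beside the methyl and hydroxyl groups, and it is a stereocentre, drawn with one configuration. Its C5 now bears just C4 and O7, each by a double bond.

Measured from the minimum at the reactant end of the path, the two barriers share one level, B3LYP-D3(BJ)/def2-SVP in the gas phase, which also gave geometries and harmonic frequencies; in this class one molecule passes through the saddle point. Zero-point energy is what a molecule's vibrations keep at absolute zero; a barrier takes in its change from starting point to saddle point. -1.1 kcal/mol: that is the correction of this step, whose barrier is 59.1 kcal/mol in electronic energy and 58.0 kcal/mol with zero-point energy. 165 steps counted for the class: a median correction of -1.8 kcal/mol, four in five between -2.9 kcal/mol and -1.1 kcal/mol; this step's correction lies at the upper end of that range. An estimate for a further step of the class: its electronic barrier with 1.8 kcal/mol taken off, give or take 1.1 kcal/mol; at least four counted steps in five bear that out. 59.1 kcal/mol less 1.8 kcal/mol leaves 57.3 kcal/mol; computed: 58.0 kcal/mol; the gap, 0.7 kcal/mol, lies inside the margin.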